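I read the drawing first: `[N-:2]=[N+:4]=[O:1].CCOC(=O)[C:3]1=[CH:8]CCCC1>>CCOC(=O)[C@:3]12CCCC[C@H:8]1[O:1][N:4]=[N:2]2`. The ester group sits on C3. C8 carries one hydrogen and a ring methylene. C3 and C8 share the double bond of a ring of six carbons. O1 and N2 are the ends of the other molecule, and N4 stands between them. Two bonds must form: O1-C8 and N2-C3. C8-C3 drops to a single bond, and so does O1-N4. The new ring holds O1, N4, N2, C3 and C8.

As drawn, from left to right, this step is a 1,3-dipolar cycloaddition of nitrous oxide to an alkene.

Before any number, I take up a blind forecast. The forecaster reasoned that nitrous oxide would be a reluctant dipole. It reasoned that bending the linear molecule would cost heavily. It thought the ester on C3 should help through conjugation. It expected the substituted alkene to make the approach harder. The forecaster concluded that the reluctance of the dipole would outweigh the help. For the whole step, trading two pi bonds for two sigma bonds should release energy. It expected the weak nitrogen-oxygen bond, the new ring and the lost conjugation to give part of that back. The forecaster concluded that the reaction would run moderately downhill.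

Now I need an energy. Energies are given in electronic energy at ωB97M-V/def2-TZVP//B3LYP-D3(BJ)/def2-SVP in the gas phase and a barrier is counted from the separated molecules, unless something else is named. My starting point is a barrier of 29.6 kcal/mol above the separated molecules, in electronic energy at ωB97M-V/def2-TZVP//B3LYP-D3(BJ)/def2-SVP in the gas phase. The blind forecast of 28.0 kcal/mol for the barrier in electronic energy above the separated molecules at ωB97M-V/def2-TZVP//B3LYP-D3(BJ)/def2-SVP in the gas phase came out 1.6 kcal/mol too low, which counts as a hit.

I go through the kinds of energy one at a time. Zero-point energy brings a barrier of 30.5 kcal/mol above the separated molecules, in electronic energy with zero-point energy at ωB97M-V/def2-TZVP//B3LYP-D3(BJ)/def2-SVP in the gas phase. Enthalpy comes next, with a barrier of 29.7 kcal/mol above the separated molecules, in enthalpy at ωB97M-V/def2-TZVP//B3LYP-D3(BJ)/def2-SVP in the gas phase.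

The free energy of activation is the gap in free energy between the saddle point and the separated molecules. Here I find a barrier of 41.8 kcal/mol above the separated molecules, in free energy (harmonic, 1 atm) at ωB97M-V/def2-TZVP//B3LYP-D3(BJ)/def2-SVP in the gas phase. I treat the low modes and get a barrier of 42.1 kcal/mol above the separated molecules, in free energy (low modes after Grimme, 1 atm) at ωB97M-V/def2-TZVP//B3LYP-D3(BJ)/def2-SVP in the gas phase. The standard state is my next switch, and it brings a barrier of 39.9 kcal/mol above the separated molecules, in free energy (harmonic, 1 M) at ωB97M-V/def2-TZVP//B3LYP-D3(BJ)/def2-SVP in the gas phase. With both changes in place, I have a barrier of 40.2 kcal/mol above the separated molecules, in free energy (low modes after Grimme, 1 M) at ωB97M-V/def2-TZVP//B3LYP-D3(BJ)/def2-SVP in the gas phase.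

Now I keep the geometries and change the level. With the saddle point and the minima on both sides kept as optimised at B3LYP-D3(BJ)/def2-SVP, the barrier in electronic energy above the separated molecules in the gas phase comes to 24.9 kcal/mol at B3LYP-D3(BJ)/def2-SVP, 29.7 kcal/mol at B3LYP/6-31G(d), 23.0 kcal/mol at B3LYP-D3(BJ)/6-31G(d), 25.3 kcal/mol at PBE0-D3(BJ)/def2-SVP and 29.6 kcal/mol at ωB97M-V/def2-TZVP.

The step leads to `CCOC(=O)[C@]12CCCC[C@H]1ON=N2`. The path ends with a reaction energy of -4.3 kcal/mol between the minima at the two ends of the path, in electronic energy at ωB97M-V/def2-TZVP//B3LYP-D3(BJ)/def2-SVP in the gas phase. The two sides give a reaction energy of -8.2 kcal/mol between the separate, relaxed molecules of the two sides, in electronic energy at ωB97M-V/def2-TZVP//B3LYP-D3(BJ)/def2-SVP in the gas phase. The blind forecast of -10.0 kcal/mol for the reaction energy in electronic energy between the separate, relaxed molecules of the two sides at ωB97M-V/def2-TZVP//B3LYP-D3(BJ)/def2-SVP in the gas phase came out 1.8 kcal/mol too low, which counts as a hit.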